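Start with what is drawn: `C[c:6]1oc(=O)[cH:9][cH:3][cH:4]1.FC(F)(F)[C:8]#[CH:7]>>C[C@:6]12OC(=O)[C@H:9]([CH:3]=[CH:4]1)[C:8](C(F)(F)F)=[CH:7]2`. On the ring, C6 carries the methyl group and is bonded to the ring oxygen, while C9 sits next to the carbonyl carbon. On the alkyne, C8 carries the trifluoromethyl group and C7 carries a hydrogen. Which bonds must form? C9-C8 and C6-C7, so the ring gains a bridge of two carbons. As drawn, from left to right, this step is a Diels-Alder reaction of a 2-pyrone with an alkyne.

How high should the climb be? The forecaster reasoned that the ring oxygen and the methyl group would push electron density toward C6 and C9. It reasoned that the trifluoromethyl group would pull density out of the alkyne, and that this complementary polarization should lower the barrier. The forecaster argued that alkynes should still react less readily than alkenes, and that the ring would have to give up delocalization energy. The barrier would then sit clearly above that of an activated diene with an alkene.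

And the energy of the whole step? The forecaster reasoned that trading two pi bonds for two sigma bonds should be strongly favourable. It expected the lost cyclic delocalization and the new bicyclic bridge to count against that, with the net step still downhill.

Now to the calculation. Unless something else is named, an energy here is an electronic energy at ωB97M-V/def2-TZVP on geometries from B3LYP-D3(BJ)/def2-SVP in the gas phase, and a barrier is counted from the separated molecules. The calculation gives a barrier in electronic energy above the separated molecules at ωB97M-V/def2-TZVP//B3LYP-D3(BJ)/def2-SVP in the gas phase that comes to 20.6 kcal/mol. On the climb itself, the blind forecast of 25.0 kcal/mol for the barrier in electronic energy above the separated molecules at ωB97M-V/def2-TZVP//B3LYP-D3(BJ)/def2-SVP in the gas phase lies 4.4 kcal/mol over the calculated value.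

Is that the only way to count? You can also start from the complex of the two partners, and the calculation then has a barrier in electronic energy above the complex of the two partners at ωB97M-V/def2-TZVP//B3LYP-D3(BJ)/def2-SVP in the gas phase that comes to 26.8 kcal/mol. How far apart do the two zeros lie? Counted from the complex of the two partners the barrier in electronic energy at B3LYP-D3(BJ)/def2-SVP in the gas phase is 8.3 kcal/mol higher than counted from the separated molecules. Keep basis-set superposition in mind: with a double-zeta basis, partners that sit close use each other's basis functions, so the complex and the saddle point both come out a few kcal/mol too low relative to the separated molecules.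

Now keep the geometries and change the method. Your reference is a barrier in electronic energy above the separated molecules at B3LYP-D3(BJ)/def2-SVP in the gas phase that comes to 16.4 kcal/mol. In electronic energy in the gas phase, the change from B3LYP-D3(BJ)/def2-SVP to B3LYP/6-31G(d)//B3LYP-D3(BJ)/def2-SVP raises the barrier, counted from the separated molecules, by 8.7 kcal/mol. Then, in electronic energy in the gas phase, the change from B3LYP-D3(BJ)/def2-SVP to PBE0-D3(BJ)/def2-SVP//B3LYP-D3(BJ)/def2-SVP lowers the barrier, counted from the separated molecules, by 2.4 kcal/mol.

Where does the step lead? The path has a reaction energy of -38.1 kcal/mol in electronic energy between the minima at the two ends of the path at ωB97M-V/def2-TZVP//B3LYP-D3(BJ)/def2-SVP in the gas phase. The step has a reaction energy of -44.4 kcal/mol in electronic energy between the separate, relaxed molecules of the two sides at ωB97M-V/def2-TZVP//B3LYP-D3(BJ)/def2-SVP in the gas phase. The blind forecast of -20.0 kcal/mol for the reaction energy in electronic energy between the separate, relaxed molecules of the two sides at ωB97M-V/def2-TZVP//B3LYP-D3(BJ)/def2-SVP in the gas phase lies 24.4 kcal/mol over the calculated value.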